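The 2-furyl member is drawn as `C[C:8](=[O:9])[O:3][CH2:7][CH2:2]c1ccco1>>C[C:8]([OH:9])=[O:3].c1coc([CH:2]=[CH2:7])c1`, and the oxazol-2-yl member as `C[C:8](=[O:9])[O:3][CH2:7][CH2:2]c1ncco1>>C[C:8]([OH:9])=[O:3].c1coc([CH:2]=[CH2:7])n1`. As drawn, from left to right, either reaction is an ester pyrolysis (syn elimination of an acid from a carboxylic or carbonic ester).

One ring atom separates the two structures: where the 2-furyl member has a ring carbon bearing a hydrogen, the oxazol-2-yl member has a nitrogen. Each reactant is an acetate ester. The carbonyl carbon C8 carries a methyl group, the doubly bonded oxygen O9 and the ester oxygen O3; O3 is bonded to the methylene carbon C7, and C7 to C2, which carries H2, a second hydrogen and the five-membered ring. In both reactions the H2-O9 bond forms, and H2-C2 and C7-O3 break. C2-C7 rises to a double bond, O3-C8 rises to a double bond, and C8-O9 drops to a single bond. The group that is changed stands directly on C2, an atom that loses its bond to H2 and keeps its bond to the ring. The atom that differs lies two bonds from C2, next to the ring carbon attached to C2. The products of both reactions are acetic acid, in which O9 carries the former H2 and O3 is the carbonyl oxygen, and a ring bearing a vinyl group made up of C2 and C7: a furan for the 2-furyl member, an oxazole for the oxazol-2-yl member.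

Either member's barrier starts from the reactant at its lowest located minimum; a gap is called only where it is larger than 1.0 kcal/mol; each structure is the one optimised at B3LYP-D3(BJ)/def2-SVP, whatever the level of its energy; the kind of energy and the medium stay the same throughout: electronic energy, in the gas phase. At B3LYP-D3(BJ)/def2-SVP one finds a barrier of 45.7 kcal/mol for the 2-furyl member and of 42.9 kcal/mol for the oxazol-2-yl member, a gap of 2.8 kcal/mol with the oxazol-2-yl member as the lower. The barriers at ωB97M-V/def2-TZVP are 50.2 kcal/mol for the 2-furyl member and 46.5 kcal/mol for the oxazol-2-yl member; the gap is 3.7 kcal/mol, and the lower barrier is the oxazol-2-yl member's. The barriers move by +4.5 kcal/mol for the 2-furyl member and by +3.6 kcal/mol for the oxazol-2-yl member between B3LYP-D3(BJ)/def2-SVP and ωB97M-V/def2-TZVP; with its sign, as the oxazol-2-yl member's barrier less the 2-furyl member's, the gap reads -2.8 kcal/mol and then -3.7 kcal/mol: a move of 0.9 kcal/mol. With 154 pairs of 164 reactions of this class counted, by size, the median move is 4.7 kcal/mol for a barrier and 0.6 kcal/mol for a gap, and eight gaps of ten move by 1.1 kcal/mol or less; 102 of the pairs have a gap that is called at B3LYP-D3(BJ)/def2-SVP: at ωB97M-V/def2-TZVP the order is kept in 92 of these, turned round in none and too close to call in 10; this pair is among those counted. When a further pair of the class is taken up, the gap at B3LYP-D3(BJ)/def2-SVP stands for the gap at ωB97M-V/def2-TZVP, give or take 1.1 kcal/mol in eight cases of ten; the barriers themselves move at least twice as far: 4.7 kcal/mol in the median against 0.6 kcal/mol; the 1.1 kcal/mol comes from the spread of the gaps' moves and says nothing of the error of either level. The gap of this pair moves by 0.9 kcal/mol, which lies within the 1.1 kcal/mol that covers eight cases of ten; the order of the two holds, with the oxazol-2-yl member the lower at B3LYP-D3(BJ)/def2-SVP as at ωB97M-V/def2-TZVP.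

How often such an estimate holds was counted on some computed cases of the class; for further cases it may hold less often.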